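The question is this: for the step `O=C1CCC[CH2:6][C@H:7]1[O:8][CH:1]=[O:2]>>[OH:2][CH:1]=[O:8].O=C1CCC[CH:6]=[CH:7]1`, how far along its path does the saddle point lie, how does that go with the reaction energy, and where does this step stand among the steps of its class?

H6-O2 forms, H6-C6 breaks and C7-O8 breaks. As drawn, from left to right, this step is an ester pyrolysis (syn elimination of an acid from a carboxylic or carbonic ester).

Three further bonds change their order in the same step, as the drawn structures show. C6-C7 rises to a double bond. O8-C1 rises to a double bond. C1-O2 drops to a single bond. The hydrogen H6 thus passes from the ring carbon C6 to the oxygen O2, and the formyl group leaves the ring as an acid.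

The reactant `[O:2]=[CH:1][O:8][C@@H:7]1[CH2:6]CCCC1=O` is a formate ester of a cyclohexanone. Its carbocycle has six members: the ketone carbon, three unlabelled methylene groups, C6 and C7. The products are formic acid, `O=CO`, and cyclohexenone, `O=C1C=CCCC1`.

Now the reacting atoms and what they bear. C7 carries the ester oxygen O8 and one hydrogen, and it is bonded to C6 and to the ketone carbon, so the ketone carbonyl stands directly next to this reacting centre. C7 is also drawn as a stereocentre, and in the enone it bears no such mark. C6 is a ring methylene group: it carries H6 and a second hydrogen, and its other ring neighbour is an unlabelled methylene group. No substituent sits on C6. C1 is the formyl carbon, and it bears one hydrogen, the oxygen O2 and the oxygen O8. In the products, the new double bond between C6 and C7 lies next to the ketone carbonyl, and the acid carries the former H6 on O2 while O8 has become its carbonyl oxygen.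

At the saddle point the reacting atoms form a ring of six atoms: H6, C6, C7, O8, C1 and O2.

Energies are electronic, at B3LYP-D3(BJ)/def2-SVP in the gas phase, counted from the minimum at the reactant end of the path; how far a bond has come means the share made of its change in Wiberg bond order between the path's two ends. This step's barrier is 42.4 kcal/mol and its reaction energy +1.6 kcal/mol. The saddle point in numbers: H6-O2 1.36 Å (bond order 0.33), H6-C6 1.28 Å (bond order 0.49) and C7-O8 2.04 Å (bond order 0.33). 51%: so far, on the mean, the three forming and breaking bonds have come at the saddle point; over 54 steps of the class, computed alike, the median is 53%, and the middle eight tenths run from 50% to 55%: this step lies at the lower edge of that span, within a point of its end. Halved at the median of their reaction energies, +9.6 kcal/mol, these steps show a median of 52% at the saddle points of the less uphill half and of 54% in the other half: 2 points apart, the less uphill half the less far along, but step by step the tie is weak (a correlation of +0.35 between reaction energy and progress; under +0.50): in this class the two halves do not part clearly; this step is of the less uphill half. Beside two other classes computed alike, from the most downhill on, each with its median reaction energy and the median of how far the bonds have come at its saddle points: a Curtius rearrangement, 165 steps: -47.7 kcal/mol, 35%; a 1,3-dipolar cycloaddition of a sulfine (a thiocarbonyl oxide) to an alkene, 299 steps: -30.6 kcal/mol, 37%; this step's class, 54 steps: +9.6 kcal/mol, 53%. In this step's class the bonds have come within 3 points of the class's median in eight of ten or more of the steps: so much to allow for on a next step of the class. At the more reliable ωB97M-V/def2-TZVP the median reaction energy for the Curtius rearrangement would be about -56 kcal/mol in place of -47.7 kcal/mol. At ωB97M-V/def2-TZVP the median reaction energy for the 1,3-dipolar cycloaddition of a sulfine to an alkene would be about -27 kcal/mol in place of -30.6 kcal/mol.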